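On seeing `c1ccc(Cc2cn[c:4]([N:8]=[N+:9]=[N-:3])[n:1]c2)cc1>>c1ccc(Cc2cn[c:4]3[n:8][n:9][n:3][n:1]3c2)cc1` the forecaster thought of an azide group curling back onto its own ring. It pictured the lone pair of N1 attacking N3, the terminal nitrogen of that azide.

The step drawn here, read from left to right, is an azide-tetrazole ring closure.

What can be read off the drawing comes first. The azide stands on C4, N1 is the ring nitrogen next to C4, and N8, N9 and N3 are the azide's three nitrogens, with N3 at the free end. One new bond forms, N1-N3, and none breaks as drawn. The product holds a five-membered ring fused to the six-membered ring that carries the benzyl group. Three things have to be known: how high the climb is, how long N1-N3 is at the transition state, and where on the path that transition state lies.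

The forecaster reasoned that the ring would hold the two ends close. It expected the barrier to come mostly from bending the azide and from what the ring would give up when N1 offered its lone pair. It thought the second ring nitrogen should make N1 a poorer nucleophile and push the barrier up a little. The forecaster argued that the same ring should also make the azide terminus more electrophilic, which would partly compensate. The forecaster concluded with a single figure for the free energy of activation. It pictured the azide at the transition state as already bent close to its final shape. It expected the new bond to be still long there, though shorter than in the open chain. The forecaster reasoned that the bending and the shift of bonding would have reached the middle of their course, and it concluded that the transition state would be central.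

How high is the climb? The terms come first: barriers are counted from the reactant at its lowest located minimum; unless something else is named they are given in free energy (low modes after Grimme, 1 M), in the gas phase, at ωB97M-V/def2-TZVP//B3LYP-D3(BJ)/def2-SVP. For this ring closure the calculation gives a 23.9 kcal/mol barrier in free energy (low modes after Grimme, 1 M) above the reactant at its lowest located minimum at ωB97M-V/def2-TZVP//B3LYP-D3(BJ)/def2-SVP in the gas phase. The blind forecast of 24.0 kcal/mol for the barrier in free energy (low modes after Grimme, 1 M) above the reactant at its lowest located minimum at ωB97M-V/def2-TZVP//B3LYP-D3(BJ)/def2-SVP in the gas phase came out 0.1 kcal/mol too high, which counts as a hit.

And what is the balance between the open azide and the closed ring? The computed balance is a reaction energy in free energy (low modes after Grimme, 1 M) between the separate, relaxed molecules of the two sides at ωB97M-V/def2-TZVP//B3LYP-D3(BJ)/def2-SVP in the gas phase that comes to 1.7 kcal/mol.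

Next comes the new bond. How short has N1-N3 become on the way to the product? The optimised structures show N1-N3 at 1.35 Å at the product end of the path and N1-N3 at 1.94 Å at the transition state. The forecast of 2.00 Å for N1-N3 came out 0.06 Å too long, which counts as a hit.

What remains is the place of the transition state on the path, and that question needs a measure of bonding. As a measure, the bond orders are of Wiberg's kind, in the IAO basis and the charges are IAO charges, at B3LYP-D3(BJ)/def2-SVP. The two atoms that join deserve a look. The calculation sets N1 with a charge of -0.33 e at the reactant end of the path beside N1 with a charge of -0.20 e at the transition state. For the terminal nitrogen the pair is N3 with a charge of -0.13 e at the reactant end of the path and N3 with a charge of -0.06 e at the transition state. Along the path the bonds change in one stage.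

How far has each bond come at the transition state? The computed structure carries a bond order of 0.47 for N1-N3 at the transition state, a bond order of 1.20 for C4-N8 and a bond order of 2.07 for N9-N3. N1-N3 stands at 38% of its change in bond order. As to the place on the path, the blind forecast that the transition state would be central does not hold: this is an early transition state.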